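A: Start with the drawn reactant, `C/[CH:3]=[CH:9]/[CH2:7][O:6]/[CH:8]=[CH:5]\C1CCC1`. O6 links the methylene C7 to the vinyl carbon C8. C3 carries a methyl group, and C5 carries a cyclobutyl ring of four carbons.

B: And the product?

A: `C[C@H:3]([CH:9]=[CH2:7])[C@@H:5](C1CCC1)[CH:8]=[O:6]`. C8 and O6 become an aldehyde group, C9 and C7 a terminal vinyl group, and C3 and C5 are joined as two stereocentres.

B: Name the bonds, then.

A: C5-C3 forms. O6-C7 breaks. C8-O6 rises to a double bond, and so does C7-C9. C5-C8 drops to a single bond, and C9-C3 does likewise. At the transition state the reacting atoms C3, C9, C7, O6, C8 and C5 form a ring of six atoms, a chair.

B: What would somebody say who had only these drawings?

A: The forecaster pictured a single pericyclic event without an intermediate, so it expected the path to run in one stage. The forecaster reasoned that the alkyl groups on C3 and C5 would stabilise partial positive charge on the allyl fragment as the carbon-oxygen bond loosens, though it was mistaken about the group on C5, which sits on the vinyl ether fragment. It therefore expected O6-C7 to change before C5-C3.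

B: And the position of the saddle point?

A: The forecaster thought that the strong carbonyl bond of the product would pull the transition state toward the reactant side. The forecaster judged that the amount of bond reorganisation would keep it near the middle, so its guess was central. For the height, the forecaster reasoned from the cost of the unsubstituted parent rearrangement and expected a small increment from the cyclobutyl group in a pseudo-axial site and from the substituents at the closing ends.

B: Now the path itself. Conventions, please.

A: For the energies, the level is B3LYP-D3(BJ)/def2-SVP in the gas phase and the energies are given in electronic energy, unless something else is named; a barrier is counted from the minimum at the reactant end of the path. For the bonds, by bond order is meant the Wiberg bond order in the IAO basis.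

B: Where do C5 and C3 stand near the start of the stretch, and how is the ether bond there?

A: In the calculation, at 4% of the stretch of the path in which the bonds change the electronic energy at B3LYP-D3(BJ)/def2-SVP in the gas phase is 13.0 kcal/mol above the minimum at the reactant end of the path, with C5-C3 at 2.72 Å (bond order 0.04), O6-C7 at 1.53 Å (0.85).

B: Then look at the top. Where does it lie?

A: On the path, the transition state comes at 39% of the stretch of the path in which the bonds change. On its character, the blind forecast that the transition state would be central holds: judged by how far the bond changes have come, the transition state is central.

B: Which of the two sigma bonds has gone further there?

A: O6-C7 is further along than C5-C3 at the transition state. The midpoints can be set side by side: O6-C7 is half changed at 33% of the stretch of the path in which the bonds change, and C5-C3 is half changed at 56% of that stretch.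

B: And the sequence as a whole?

A: The blind forecast that O6-C7 would change before C5-C3 along the path holds: along the path C5-C3 lags behind O6-C7.

B: Is there any pause between them?

A: As to the shape of the path, the forecast that the path would run in one stage holds: along the path the bonds change in one stage.

B: How high is the top?

A: The path has a barrier in electronic energy above the minimum at the reactant end of the path at B3LYP-D3(BJ)/def2-SVP in the gas phase that comes to 26.1 kcal/mol. A single-point energy on the same geometry yields a barrier in electronic energy above the minimum at the reactant end of the path at ωB97M-V/def2-TZVP//B3LYP-D3(BJ)/def2-SVP in the gas phase that comes to 32.2 kcal/mol.

B: And the estimate?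

A: Regarding the height, the blind forecast of 28.0 kcal/mol for the barrier in electronic energy above the minimum at the reactant end of the path at B3LYP-D3(BJ)/def2-SVP in the gas phase came out 1.9 kcal/mol too high, which counts as a hit.

B: Finish at the product end. What do the carbon-carbon contact and the oxygen-to-methylene distance look like there?

A: Close to the end, at 97% of the stretch of the path in which the bonds change the electronic energy at B3LYP-D3(BJ)/def2-SVP in the gas phase is 0.1 kcal/mol below the minimum at the reactant end of the path, with C5-C3 at 1.71 Å (bond order 0.87), O6-C7 at 2.52 Å (0.03).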